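`N#Cc1ccc([NH2+:5]/[C:2](=C\Br)[O-:1])cc1.[OH2:8]`

Bonds to make: H5-O8 and O1-H8. Bonds to break: H5-N5 and O8-H8. Two forming, two breaking, and each of the two hydrogens changes partner. The reaction as drawn:

`N#Cc1ccc([NH2+:5]/[C:2](=C\Br)[O-:1])cc1.[OH2:8]>>N#Cc1ccc([NH:5]/[C:2](=C\Br)[OH:1])cc1.[OH2:8]`

The step drawn here, read from left to right, is a proton transfer step of an addition of a nitrogen nucleophile to a heterocumulene (the proton moves in the zwitterion over one relay molecule).

Reading the left side: N5 carries the aryl ring, C2 and two hydrogens, one of them H5, and it bears the formal plus charge. Only H5 moves off N5. O1 sits on C2 and bears the formal minus charge. C2 also has a double bond to the carbon that holds the bromine, and the cyano group stands on the ring opposite N5. Reading the right side: N5 is neutral and has one hydrogen left, O1 is neutral and holds the former H8, and the double bond at C2 is still drawn. Both formal charges are gone. The water on the left holds H8 on O8, and the water on the right holds the former H5 on O8, so the same formula appears on both sides with one hydrogen swapped. N5 and O1 are both attached to C2, and O8 is the one atom that has to deal with both hydrogens.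

Now the path. Energies are given in electronic energy at B3LYP-D3(BJ)/ma-def2-SVP (with p functions on hydrogen) in a conductor-like polarizable continuum model of water, unless something else is named, and a barrier is counted from the complex of the two partners; the geometries were optimised in that medium too. For how far each bond has moved, the bond orders are of Wiberg's kind, in the IAO basis. The path runs in one stage.

The atoms to watch are H5, between N5 and O8, and H8, between O8 and O1. At 24% of the stretch of the path in which the bonds change the electronic energy at B3LYP-D3(BJ)/ma-def2-SVP (with p functions on hydrogen) in a conductor-like polarizable continuum model of water is 2.9 kcal/mol above the complex of the two partners, with H5-O8 at 1.48 Å (bond order 0.22), O1-H8 at 1.53 Å (0.19), H5-N5 at 1.09 Å (0.66), O8-H8 at 1.01 Å (0.68).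

Where does the transition state lie? The transition state comes at 40% of the stretch of the path in which the bonds change. How high is it? The climb comes out as a barrier of 6.2 kcal/mol in electronic energy above the complex of the two partners at B3LYP-D3(BJ)/ma-def2-SVP (with p functions on hydrogen) in a conductor-like polarizable continuum model of water. Beside that stands a barrier of 7.3 kcal/mol in electronic energy above the complex of the two partners at ωB97M-V/def2-TZVP//B3LYP-D3(BJ)/ma-def2-SVP (with p functions on hydrogen) in a conductor-like polarizable continuum model of water.

How far have the bonds come there, taken as a group? The four forming and breaking bonds have made 38% of their change in bond order at the transition state, on average: by that measure (under 40% early, over 60% late) it is early; where it lies on the way, in per cent of the stretch, is another measure. Which has come further at that saddle point, H5-O8 or O1-H8? At the transition state, O1-H8 is less advanced than H5-O8. And H5-O8 against H5-N5? H5-O8 and H5-N5 are about equally far along at the transition state.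

Do O1-H8 and O8-H8, the two bonds at H8, change together or one after the other? Along the path O1-H8 and O8-H8 change together. Where does each of those two reach its midpoint? O1-H8 is half changed at 48% of the stretch of the path in which the bonds change, and O8-H8 is half changed at 49% of that stretch.

Back to the same four bonds: H5-O8, O1-H8, H5-N5 and O8-H8. At 73% of the stretch of the path in which the bonds change the electronic energy at B3LYP-D3(BJ)/ma-def2-SVP (with p functions on hydrogen) in a conductor-like polarizable continuum model of water is 6.9 kcal/mol below the complex of the two partners, with H5-O8 at 0.99 Å (bond order 0.74), O1-H8 at 1.01 Å (0.67), H5-N5 at 1.72 Å (0.13), O8-H8 at 1.52 Å (0.20).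

At 73% of that stretch the path is not yet at its end: the energy there lies 7.5 kcal/mol above the minimum at the product end of the path. The calculation finds a reaction energy in electronic energy between the minima at the two ends of the path at B3LYP-D3(BJ)/ma-def2-SVP (with p functions on hydrogen) in a conductor-like polarizable continuum model of water that comes to -14.4 kcal/mol.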